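The forecaster thought of a high-energy dipole the moment it saw `c1ccc([C:3]#[N+:4][S-:7])cc1.c1coc(C[C:2]#[CH:9])n1>>c1ccc(-[c:3]2[n:4][s:7][c:2](Cc3ncco3)[cH:9]2)cc1`. As drawn, from left to right, this step is a 1,3-dipolar cycloaddition of a nitrile sulfide to an alkyne. Partner A is `[S-:7][N+:4]#[C:3]c1ccccc1`, which bears C3, N4 and S7, and partner B is `[CH:9]#[C:2]Cc1ncco1`, which bears C2 and C9.

I read the drawing before anything else. Partner A is a chain of three atoms. C3 bears the phenyl ring, N4 sits in the middle, and S7 is the far end. C3-N4 is drawn triple. N4 carries a formal plus charge and S7 a formal minus charge. Partner B ends in a terminal alkyne. C9 carries the hydrogen and C2 carries the methylene. C9-C2 is drawn triple. That methylene links to a five-membered ring holding oxygen and nitrogen. Two bonds must form: C3-C9 and S7-C2. The product has a new five-membered ring, with nitrogen and sulfur side by side. Good. I know which atoms meet.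

Now the reasoning from the structures alone. The forecaster reasoned that partner A should add even to an unactivated alkyne. It expected that reactivity to keep the barrier down, counted from the complex of the two partners. The forecaster reasoned that carbon and sulfur differ in size and orbital extent. It expected C3-C9 to stand near the usual distance of a forming carbon-carbon bond. It expected S7-C2 to stay a considerably longer contact because of the larger sulfur radius. The forecaster reasoned that closing this ring from so reactive a dipole should release a great deal of energy. It expected an early transition state, with both new bonds still long beside their final values.

I leave the structures there and open the calculation. Here the level is ωB97M-V/def2-TZVP//B3LYP-D3(BJ)/def2-SVP in the gas phase, energies are told in electronic energy and a barrier is measured from the complex of the two partners, save where something else is named. I want the shape of the path before any height. The path has a single stage. The saddle point on it carries a single imaginary frequency of 373i cm-1. I accept that and go on.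

How high is the climb? Level after level on the same structures (the saddle point and the minima on both sides, from B3LYP-D3(BJ)/def2-SVP), the barrier in electronic energy above the complex of the two partners in the gas phase reads 16.7 kcal/mol at B3LYP-D3(BJ)/def2-SVP, 16.2 kcal/mol at B3LYP-D3(BJ)/def2-TZVP, 18.8 kcal/mol at M06-2X/def2-TZVP, 19.4 kcal/mol at ωB97X-D/def2-SVP and 18.2 kcal/mol at ωB97M-V/def2-TZVP. The blind forecast of 18.0 kcal/mol for the barrier in electronic energy above the complex of the two partners at ωB97M-V/def2-TZVP//B3LYP-D3(BJ)/def2-SVP in the gas phase lies 0.2 kcal/mol under the calculated value and counts as a hit.

Next comes the geometry. The optimised saddle point has C3-C9 measuring 2.27 Å at the transition state. The forecast of 2.20 Å for C3-C9 is 0.07 Å shorter than the calculated value and counts as a hit. I move to the sulfur end of the forming ring. Here the structure has S7-C2 measuring 2.79 Å. On this distance, the forecast of 2.55 Å for S7-C2 is 0.24 Å shorter than the calculated value. For comparison I note the finished ring, with C3-C9 measuring 1.44 Å at the product end of the path and S7-C2 measuring 1.73 Å. What does the motion over the saddle look like? C3-C9 makes up 78% of the stretching of the two forming bonds in the imaginary mode, and S7-C2 makes up 22% of the stretching of the two forming bonds in the imaginary mode.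

The whole step still needs its energy. Between its two ends I write down a -79.1 kcal/mol reaction energy between the minima at the two ends of the path, in electronic energy at ωB97M-V/def2-TZVP//B3LYP-D3(BJ)/def2-SVP in the gas phase.

Now the electrons. Bond orders are Wiberg bond orders in the IAO basis and charges are IAO charges, at B3LYP-D3(BJ)/def2-SVP. I begin with the new bonds. The bond order of C3-C9 at the transition state, 0.24, and that of S7-C2, 0.20, are about the same. The two drawn triple bonds stand at a bond order of 2.16 for C3-N4 at the transition state and a bond order of 2.62 for C9-C2. Charge is next. Partner A has given up 0.04 e of charge at the transition state, and partner B has taken up 0.04 e of charge at the transition state. The sulfur end shows S7 with a charge of -0.11 e at the reactant end of the path and S7 with a charge of 0.01 e at the transition state.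

How far along is the saddle point? I take the bonds one at a time. C3-C9 has covered 20% of the way to its product bond order, and S7-C2 has covered 17% of the way to its product bond order. On average the two forming bonds stand at 18% of their change in bond order. Beside this I set a synchronicity of 0.93 at the transition state. The blind forecast that the transition state would be early holds: the transition state is early.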